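In `Brc1ccc([C:6]2=[CH:8][C@H:5]3[CH:9]=[CH:7][C@@H:4]2[CH2:1][CH2:10]3)cc1>>Brc1ccc(-[c:6]2[cH:8][cH:5][cH:9][cH:7][cH:4]2)cc1.[CH2:1]=[CH2:10]`, a para-bromophenyl group sits on C6, one of the alkene carbons, and C6 is bonded to the bridgehead carbon C4. The step drawn here, read from left to right, is a retro-Diels-Alder loss of an alkene from a bicyclooctadiene to an arene. The bicyclic skeleton of the reactant `Brc1ccc([C:6]2=[CH:8][C@H:5]3[CH:9]=[CH:7][C@@H:4]2[CH2:1][CH2:10]3)cc1` has three bridges of two carbons each. C4 and C5 are its bridgeheads, each carrying one hydrogen; C4 is bonded to C6, C7 and C1, and C5 to C8, C9 and C10. One bridge is the double bond C8-C6, with one hydrogen on C8; the second is the double bond C7-C9, with one hydrogen on each carbon; the third is the single bond C1-C10 between two methylene groups. The product side holds two molecules: para-bromobiphenyl `Brc1ccc(-[c:6]2[cH:8][cH:5][cH:9][cH:7][cH:4]2)cc1` and ethene `[CH2:1]=[CH2:10]`. Two bonds break, C5-C10 and C4-C1, and no bond forms between atoms that were unbonded in the reactant. C1-C10 rises to a double bond, which is ethene. C5-C8, C5-C9, C6-C4 and C4-C7, drawn single in the reactant, gain double-bond character. The carbons C4, C5, C6, C7, C8 and C9 make up the benzene ring of the product, and C6 is the ring carbon joined to the para-bromophenyl group. The energies are electronic, in the gas phase; by reaction energy is meant the difference between the separate, relaxed molecules of the two sides; the geometries come from B3LYP-D3(BJ)/def2-SVP and stay the same at both levels. This step's reaction energy is -1.8 kcal/mol at B3LYP-D3(BJ)/def2-SVP and -8.0 kcal/mol at B3LYP-D3(BJ)/def2-TZVP: the reaction energy shifts by -6.2 kcal/mol. Over 149 counted steps of this class, the shift has its median at -6.1 kcal/mol; -6.6 kcal/mol to -5.8 kcal/mol holds eight of ten; among those counted, this step lies inside that span. For a further step of this class, the estimate of the reaction energy at B3LYP-D3(BJ)/def2-TZVP is the value at B3LYP-D3(BJ)/def2-SVP less 6.1 kcal/mol, allowing 0.5 kcal/mol (how far the span above reaches from its median); the margin is on the shift between the two levels alone, not on how accurate either level is. Applied to this step, the rule turns -1.8 kcal/mol into -7.9 kcal/mol (less 6.1 kcal/mol); the value computed at B3LYP-D3(BJ)/def2-TZVP is -8.0 kcal/mol, 0.1 kcal/mol away, inside the margin. This step's reaction energy is better taken from ωB97M-V/def2-TZVP, which on the same geometries gives +1.5 kcal/mol.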